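`C[C@@H:5](c1ccoc1)[OH:6].C[N:2]=[CH2:7]>>C[C:5](c1ccoc1)=[O:6].C[NH:2][CH3:7]`

`C[C@H:5](c1cccc(C(F)(F)F)c1)[OH:6].C[N:2]=[CH2:7]>>C[C:5](c1cccc(C(F)(F)F)c1)=[O:6].C[NH:2][CH3:7]`

Taken from left to right as drawn, each of the two reactions is an uncatalysed transfer of two hydrogens from an alcohol to an imine.

One group is swapped between the two reactions, and it is the group on C5: the five-membered, oxygen-containing ring of the 3-furyl member, and the benzene ring carrying a trifluoromethyl group in the 3-(trifluoromethyl)phenyl member. On the left of each member stands a secondary alcohol, in which C5 holds a methyl group, that ring, H5 and O6, and O6 holds H6. Beside it stands the imine, the same molecule in both members: N2 bears a methyl group and is double-bonded to the methylene carbon C7. On the right of each member stand a ketone and dimethylamine. For both members, H5-C7 and H6-N2 are the new bonds, while H5-C5 and O6-H6 are lost. C5-O6 rises to a double bond, and C7-N2 drops to a single bond. The changed group sits directly on C5 on both sides, so it stands on an atom whose bonds change: the alcohol carbon on the left, the carbonyl carbon on the right. In the 3-furyl member, one ring carbon lies between the ring carbon attached to C5 and the ring oxygen. In the 3-(trifluoromethyl)phenyl member, one ring carbon lies between the ring carbon attached to C5 and the ring carbon bearing the trifluoromethyl group. The changed group has no bond to N2 or C7, which belong to the other molecule.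

The same structures, those optimised in the gas phase, are used in both media; only the medium changes; the reaction energies stay electronic and at B3LYP-D3(BJ)/def2-SVP; which member has the lower, that is the more negative, reaction energy is said only for differences above 1.0 kcal/mol; right-hand side less left-hand side, taken between the separate, relaxed molecules of the two sides: that is either member's reaction energy.

For the reaction energy in the gas phase the calculation returns -16.2 kcal/mol for the 3-furyl member and -14.5 kcal/mol for the 3-(trifluoromethyl)phenyl member; the 3-furyl member's reaction energy is the lower of the two, by 1.7 kcal/mol.

Taken in a conductor-like polarizable continuum model of toluene, the reaction energy is -16.2 kcal/mol in the 3-furyl member's case and -14.2 kcal/mol in the 3-(trifluoromethyl)phenyl member's: a difference of 2.0 kcal/mol, and the 3-furyl member lies lower.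

The difference, the 3-(trifluoromethyl)phenyl member's reaction energy less the 3-furyl member's, is itself a reaction energy: that of a formal exchange, the 3-(trifluoromethyl)phenyl member's reaction run forwards and the 3-furyl member's run backwards.

The shifts from the gas phase to the conductor-like model of toluene are 0.0 kcal/mol (the 3-furyl member) and +0.3 kcal/mol (the 3-(trifluoromethyl)phenyl member); the difference was +1.7 kcal/mol and becomes +2.0 kcal/mol: a change of 0.3 kcal/mol.

From 126 reactions of this class 136 pairs were formed and counted: the median sizes are 0.3 kcal/mol for the shift of a reaction energy and 0.3 kcal/mol for the change of a difference; in eight pairs out of ten the change stays at 0.5 kcal/mol or less; ranking is possible in the gas phase for 93 pairs: in the conductor-like model of toluene the ranking comes out the same in 93, opposite in none, too close to call in none; the pairs counted for the class include this pair.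

If a pair is a new one of this class, the difference in the gas phase is kept as the estimate in the conductor-like model of toluene, with 0.5 kcal/mol either way covering eight cases out of ten; the lower member stays the lower in 93 of 93 pairs that can be ranked; in this class one reaction energy alone shifts no more than a difference changes: 0.3 kcal/mol against 0.3 kcal/mol in the median; the 0.5 kcal/mol reflects how the differences scatter, not how accurate the continuum model is.

This pair's own difference changes by 0.3 kcal/mol between the two settings, within the rule's 0.5 kcal/mol; the 3-furyl member stays the lower member, in the gas phase and in the conductor-like model of toluene.

How often such an estimate holds was counted on some computed cases of the class; for further cases it may hold less often.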